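Which groups sit on the reacting atoms of `CCO[C:1](=[CH2:2])[CH2:4][Se@:3](C)=[O:5]>>CCO[C:1]([CH2:2][O:5][Se:3]C)=[CH2:4]`? On the left, C1 carries an ethoxy group and stands between two methylene carbons: C2, the terminal carbon of the double bond, and C4, the saturated carbon joined to selenium. Se3 bears a methyl group, the doubly bonded oxygen O5 and C4, and the drawing gives it a fixed configuration. All atoms are drawn neutral. The step drawn here, read from left to right, is a [2,3]-sigmatropic rearrangement of an allylic sulfoxide or selenoxide (the Mislow-Evans type).

Which bonds form and which break? C2-O5 forms, so the oxygen on selenium gains a new partner at the terminal carbon of the double bond. C4-Se3 breaks, so selenium parts from the carbon that held it. One bond forms and one breaks.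

What becomes of the bonds between them? C1-C4 rises to a double bond, and C2-C1 drops to a single bond. The double bond has therefore moved along the three-carbon chain, and C4 is now the terminal methylene. Se3-O5 drops to a single bond as well. Three bonds thus change order, in the same step as the bond that forms and the bond that breaks.

What stays in place? The ethoxy group remains on C1, which is the central carbon of the chain on both sides of the arrow and still carries a double bond, now to the other neighbour. The methyl group remains on Se3. C2 and C4 each keep their two hydrogens, so both ends of the chain bear hydrogens alone.

What does the product look like? On the right, C2 is a methylene carbon between C1 and O5, and O5 links it to Se3. Selenium now has two neighbours, the oxygen and the methyl group, and it carries no stereo mark in the drawing.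

How are the reacting atoms arranged at the saddle point? They form a ring of five atoms: C2 is linked to C1, C1 to C4, C4 to Se3, Se3 to O5, and O5 reaches across to C2.

Energies are electronic, at B3LYP-D3(BJ)/def2-SVP in the gas phase, counted from the minimum at the reactant end of the path; how far a bond has come means the share made of its change in Wiberg bond order between the path's two ends. 12.1 kcal/mol is the barrier, -15.6 kcal/mol the reaction energy. At the saddle point C2-O5 measures 2.11 Å (bond order 0.33) and C4-Se3 measures 2.60 Å (bond order 0.34). At the saddle point the two forming and breaking bonds have come 45% of their way on the mean; its class, 96 steps computed alike, has a median of 45%, with eight of ten from 39% to 49%: this step lies inside that span. Cut in two at their median reaction energy, -10.2 kcal/mol, these steps part so: the more downhill half has its saddle points at a median of 43%, the other half at 47%: in this class the bonds have come less far at the saddle points of the more downhill steps; this step is of the more downhill half. Beside two other classes computed alike, from the most downhill on, each with its median reaction energy and the median of how far the bonds have come at its saddle points: 55 steps of the kind a 1,3-dipolar cycloaddition of a nitrile sulfide to a nitrile: -51.7 kcal/mol, 20%; this step's own class, 96 steps: -10.2 kcal/mol, 45%; 136 steps of the kind a 1,3-shift of a silyl group from carbon to oxygen: -7.9 kcal/mol, 54%. Eight of ten or more of the steps of this step's class keep within 6 points of its median; allow for as much on a next step of the class; less far the more downhill that next step is. With the geometries unchanged, a better level, ωB97M-V/def2-TZVP, gives this step a barrier of 22.4 kcal/mol. At ωB97M-V/def2-TZVP the median reaction energy for this step's class would be about -1 kcal/mol in place of -10.2 kcal/mol. At ωB97M-V/def2-TZVP the median reaction energy for the 1,3-shift of a silyl group from carbon to oxygen would be about -10 kcal/mol in place of -7.9 kcal/mol.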